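`FC(F)(F)[C:8]([CH:3]=[CH2:4])=[CH2:6].O=[N+]([O-])[CH:9]=[CH2:7]`

Let us put the seven dienes on the board and read them before we ask for any energy. The partner that stays the same is `[CH2:7]=[CH:9][N+](=O)[O-]`, a two-carbon alkene, C7 and C9, with the nitro group on C9 and nothing but hydrogens on C7. The partner that changes is a four-carbon diene, C4, C3, C8, C6 in a row. C4 and C6 are its two methylene ends, C3 bears one hydrogen, and C8 bears the group that we vary. For the trifluoromethyl member the whole change looks like this: `FC(F)(F)[C:8]([CH:3]=[CH2:4])=[CH2:6].O=[N+]([O-])[CH:9]=[CH2:7]>>O=[N+]([O-])[C@@H:9]1[CH2:6][C:8](C(F)(F)F)=[CH:3][CH2:4][CH2:7]1`.

What do all members share? Two bonds form, C4-C7 and C6-C9. In the drawn structures C4-C3 drops to a single bond, C8-C6 drops to a single bond and C7-C9 drops to a single bond, while C3-C8 rises to a double bond. The reacting atoms form a ring of six atoms at the transition state, and the product is a cyclohexene that carries the nitro group on C9.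

Where does the varied group sit? It stands on C8, an inner carbon of the diene. C8 itself takes up no new bond, but its neighbour C6 does, and C6 joins the nitro-bearing carbon C9. The other new bond, C4-C7, lies at the opposite end of the diene, two atoms away from C8. In the product the group ends up on the ring double bond.

As drawn, the members fall into families. In three of them a carbon with four single bonds is attached to C8: `[CH2:4]=[CH:3][C:8](=[CH2:6])C(F)(F)F`, `[CH2:4]=[CH:3][C:8](=[CH2:6])C` and `[CH2:4]=[CH:3][C:8](=[CH2:6])C(C)(C)C`. Two have a halogen atom directly on C8, `C=CC(=C)Cl` and `C=CC(=C)F`. One has the carbon of a triple bond there, `C=CC(=C)C#N`, and one has silicon, `C=CC(=C)[Si](C)(C)C`.

Before we look at any number, here is what a forecaster made of these drawings alone. The forecaster reasoned that the nitroalkene is hungry for electrons and that the barrier should depend on how much electron density the diene can offer. It reasoned that positive charge would gather on the C3, C8, C6 part of the diene, with the group on its middle carbon. The forecaster expected the alkyl groups to ease that charge, and it expected the size of the tert-butyl group to push the diene toward its reactive shape. The forecaster judged that the silyl group would help as well, but it thought that silicon would serve the middle position less well than an alkyl group. The forecaster argued that chlorine would soften the charge by its polarizability and that fluorine would pull harder through the single bond. The cyano group was expected to drain the diene in two ways at once. The forecaster thought that the trifluoromethyl group would pull by induction alone, with no relief to offer.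

Now we need energies, and one convention covers them: unless something else is named, an energy here is an electronic energy at ωB97M-V/def2-TZVP on geometries from B3LYP-D3(BJ)/def2-SVP in the gas phase, and a barrier is counted from the separated molecules.

On the sequence of the seven barriers, the blind forecast that the barriers would rise in the order the tert-butyl member, the methyl member, the trimethylsilyl member, the chloro member, the fluoro member, the cyano member and the trifluoromethyl member does not hold: in rising order of the barrier in electronic energy above the separated molecules at ωB97M-V/def2-TZVP//B3LYP-D3(BJ)/def2-SVP in the gas phase: the trimethylsilyl member, 11.7 kcal/mol, and the tert-butyl member, 12.4 kcal/mol, about the same; the trifluoromethyl member, 14.9 kcal/mol, and the methyl member, 15.1 kcal/mol, about the same; the chloro member, 16.6 kcal/mol, and the cyano member, 16.7 kcal/mol, and the fluoro member, 17.5 kcal/mol, about the same. Across the members the calculation leaves a range of 5.8 kcal/mol between the lowest and the highest value of the barrier in electronic energy above the separated molecules at ωB97M-V/def2-TZVP//B3LYP-D3(BJ)/def2-SVP in the gas phase in the series.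

Which other quantity changes from member to member along with these barriers? We take the reaction energies as the next column on the board. For the seven cyclohexenes the calculation gives them in rising order of the reaction energy in electronic energy between the separate, relaxed molecules of the two sides at ωB97M-V/def2-TZVP//B3LYP-D3(BJ)/def2-SVP in the gas phase: the tert-butyl member, -54.2 kcal/mol, and the trifluoromethyl member, -53.3 kcal/mol, and the trimethylsilyl member, -53.2 kcal/mol, about the same; the cyano member, -51.4 kcal/mol, and the chloro member, -51.3 kcal/mol, and the methyl member, -51.3 kcal/mol, about the same; the fluoro member, -50.2 kcal/mol.

Does the reaction energy go along with the barrier here?

Among the seven members, in every pair that differs in both, the lower barrier in electronic energy above the separated molecules at ωB97M-V/def2-TZVP//B3LYP-D3(BJ)/def2-SVP in the gas phase goes with the lower reaction energy between the separate, relaxed molecules of the two sides; in four further pairs the barrier differs though the reaction energy does not.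

Next we turn to the saddle points themselves, and for that we need one more convention: the bond orders are of Wiberg's kind, in the IAO basis and the charges are IAO charges, at B3LYP-D3(BJ)/def2-SVP. On where these saddle points lie along the way, the transition state is early in all seven members.

We look at the two new bonds in the members with silicon and with alkyl groups on the inner carbon. In the optimised structure, at the transition state of the trimethylsilyl member, C4-C7 is further along than C6-C9: C4-C7 has made 40% of its change in bond order at the transition state of the trimethylsilyl member, and C6-C9 has made 23% of its change in bond order. With the four-carbon group in place, at the transition state of the tert-butyl member, C4-C7 is further along than C6-C9. For the one-carbon group, C4-C7 is further along than C6-C9 at the transition state of the methyl member.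

For the trifluoromethyl member we simply write the two figures side by side: C4-C7 has made 37% of its change in bond order at the transition state of the trifluoromethyl member, and C6-C9 has made 25% of its change in bond order.

One length remains on our list, that of the new bond at the unsubstituted end of the diene. The computed structures have a C4-C7 distance of 2.20 Å at the transition state of the cyano member, a C4-C7 distance of 2.18 Å at the transition state of the trifluoromethyl member and a C4-C7 distance of 2.16 Å at the transition state of the chloro member. For the remaining four we find a C4-C7 distance of 2.14 Å at the transition state of the trimethylsilyl member, a C4-C7 distance of 2.13 Å at the transition state of the fluoro member and a C4-C7 distance of 2.12 Å at the transition state of the methyl member, and finally a C4-C7 distance of 2.12 Å at the transition state of the tert-butyl member.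

And does this distance go along with the barrier?

Among the seven members, in seven of the eight pairs that differ in both, the lower barrier in electronic energy above the separated molecules at ωB97M-V/def2-TZVP//B3LYP-D3(BJ)/def2-SVP in the gas phase goes with the shorter C4-C7 distance at the transition state, in the other one with the longer; in eight further pairs the barrier differs though that distance does not.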